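Bonds to make and break in `C[c:3]1nc[cH:7][n:9][n:6]1.CC(=O)[C:2]#[CH:8]>>CC(=O)[c:2]1[cH:7]cn[c:3](C)[cH:8]1.[N:9]#[N:6]`: C3-C8 forms, C7-C2 forms, C3-N6 breaks, N9-C7 breaks. The step drawn here, read from left to right, is a Diels-Alder reaction of a triazine or pyridazine with an alkyne in which dinitrogen leaves in the same kinetic step. From the saddle point the path followed at this level leads down to the aromatic ring and dinitrogen and passes the bicyclic adduct's geometry without stopping at a minimum. Left side: a triazine, a six-membered ring with three nitrogens. C3 and C7 lie opposite each other in that ring, and the neighbouring nitrogens N6 and N9 link them on one side, C3 to N6 and C7 to N9. C3 carries the methyl group, C7 a hydrogen. The partner is a small ketone with a terminal alkyne: C2 and C8 share the triple bond, C2 carries the acetyl group, C8 a hydrogen. The alkyne has two different ends. The hydrogen-bearing end C8 meets the methyl-bearing C3, and the acetyl-bearing C2 meets the hydrogen-bearing C7. Right side: two molecules. One is a pyridine, a six-membered ring with one nitrogen. In it, C8 stands between C3 and C2, and C2 is bonded to C7. The ring nitrogen is bonded to C3, which puts the methyl group next to it, and it lies opposite C2 with its acetyl group. The other molecule is dinitrogen, N6 and N9 joined by a triple bond, free of any carbon. The energies are electronic, in the gas phase; only the level of the energy changes: the geometries are those of B3LYP-D3(BJ)/def2-SVP; by reaction energy is meant the difference between the separate, relaxed molecules of the two sides. The reaction energy of this step is -102.6 kcal/mol at M06-2X/def2-TZVP, -103.2 kcal/mol at ωB97M-V/def2-TZVP; that is a shift of -0.6 kcal/mol. In this class, with 156 steps counted, the median shift is -1.3 kcal/mol and eight of ten fall between -2.0 kcal/mol and -0.8 kcal/mol; this step is among those counted and lies over that span. For a further step of this class, the estimate of the reaction energy at ωB97M-V/def2-TZVP is the value at M06-2X/def2-TZVP less 1.3 kcal/mol, with a margin of 0.7 kcal/mol (how far the span above reaches from its median); the margin tells how well the one level can stand in for the other in this class, not how accurate either is. Applied to this step, the rule turns -102.6 kcal/mol into -103.9 kcal/mol (less 1.3 kcal/mol); at ωB97M-V/def2-TZVP the calculation gives -103.2 kcal/mol, a gap of 0.7 kcal/mol, inside the margin; a step beyond the span's end nearer the median can still lie inside the margin, which is the span's longer side.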